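`Cl[C:8]#[N+:6][O-:5].O=S(=O)(c1ccc(Cl)cc1)[C:2]#[N:7]`

Two bonds have to be made, C8-N7 and O5-C2, and the drawing marks none that breaks outright. Written out whole, the reaction is `Cl[C:8]#[N+:6][O-:5].O=S(=O)(c1ccc(Cl)cc1)[C:2]#[N:7]>>O=S(=O)(c1ccc(Cl)cc1)[c:2]1[o:5][n:6][c:8](Cl)[n:7]1`. The step drawn here, read from left to right, is a 1,3-dipolar cycloaddition of a nitrile oxide to a cyano group.

Let us read the left side atom by atom. In `[O-:5][N+:6]#[C:8]Cl` a chlorine stands on C8, C8 is triple-bonded to N6, and N6 is joined to O5. The formal charges sit on these last two atoms: plus on N6, minus on O5. In `[N:7]#[C:2]S(=O)(=O)c1ccc(Cl)cc1` we have C2 triple-bonded to N7, and C2 stands on the sulfur of a sulfonyl group, which also carries a benzene ring with a chlorine para to the sulfur.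

Now the right side. In `O=S(=O)(c1ccc(Cl)cc1)[c:2]1[n:7][c:8](Cl)[n:6][o:5]1` we count a five-membered ring, and we walk round it as C2, O5, N6, C8, N7 and back to C2. The chlorine is still on C8, the sulfonyl group is still on C2, and the formal charges on N6 and O5 are gone. The ring holds C8-N7 and O5-C2 as its two new bonds. C8-N6 and N7-C2, triple on the left, are ring bonds on the right, and N6-O5 is a ring bond as well.

We fix our conventions now, and then we follow the path from the reactant end. The level is B3LYP-D3(BJ)/def2-SVP in the gas phase, the energies are given in electronic energy and a barrier is counted from the complex of the two partners, unless something else is named. By bond order is meant the Wiberg bond order in the IAO basis.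

We keep our eyes on C8-N7 and O5-C2. Once 2% of the stretch of the path in which the bonds change lies behind, the electronic energy at B3LYP-D3(BJ)/def2-SVP in the gas phase has come to 6.9 kcal/mol above the complex of the two partners; C8-N7 measures 2.43 Å (bond order 0.07), O5-C2 measures 2.46 Å (0.07).

Where on this stretch does the transition state lie? 29% of the stretch of the path in which the bonds change lies before the transition state.

How far have the bond changes come at that transition state? Judged by how far the bond changes have come at the transition state, 20% on average (under 40% early, over 60% late), the transition state is early; the per cent of the stretch says where it lies on the way, which is another measure. Along the path the bonds change in one stage.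

How high is the transition state? The climb comes out as a 10.8 kcal/mol barrier at B3LYP-D3(BJ)/def2-SVP in the gas phase, in electronic energy, above the complex of the two partners. Beside it stands a 13.5 kcal/mol barrier at ωB97M-V/def2-TZVP//B3LYP-D3(BJ)/def2-SVP in the gas phase, in electronic energy, above the complex of the two partners.

We return to C8-N7 and O5-C2. Once 96% of the stretch of the path in which the bonds change lies behind, the electronic energy at B3LYP-D3(BJ)/def2-SVP in the gas phase has come to 45.3 kcal/mol below the complex of the two partners; C8-N7 measures 1.42 Å (bond order 1.16), O5-C2 measures 1.45 Å (1.04). The point at 96% of that stretch is not the path's end: its energy stands 12.4 kcal/mol above the minimum at the product end of the path. The calculation gives a reaction energy of -57.7 kcal/mol at B3LYP-D3(BJ)/def2-SVP in the gas phase, in electronic energy, between the minima at the two ends of the path.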